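Start with the bonds in `COC[C:7]([C-:4](C#N)[N+:9](c1ccccc1)=[CH2:8])=[O:1]>>COC[C:7]1=[C:4](C#N)[N:9](c2ccccc2)[CH2:8][O:1]1`: C8-O1 forms, and no bond breaks. The step drawn here, read from left to right, is a ring closure of an acyl azomethine ylide to a 4-oxazoline.

What else changes in the drawing? N9-C8 drops to a single bond, C7-O1 drops to a single bond, and C4-C7 rises to a double bond. The formal plus charge on N9 and the formal minus charge on C4 are gone in the product. Now look at what sits where: C4 carries the cyano group, N9 carries the phenyl ring, C7 carries the methoxymethyl group, and C8 is a methylene end. Count the atoms of the new ring in the product and you reach five.

Note that charges are IAO charges and bond orders are Wiberg bond orders in the IAO basis, at B3LYP-D3(BJ)/def2-SVP. So what do you ask? How long is the new bond at the saddle point, how far have the drawn changes moved there, and which way does charge shift at the two ends that meet?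

Begin with the length. The optimised structure has a C8-O1 distance of 2.04 Å at the transition state, beside a C8-O1 distance of 1.44 Å at the product end of the path. How far along is that? You read C8-O1 with a bond order of 0.37 at the transition state, and C8-O1 has covered 33% of the way to its product bond order. And the three bonds drawn as shifting? The calculation has C4-C7 with a bond order of 1.35, N9-C8 with a bond order of 1.41 and C7-O1 with a bond order of 1.45.

Now the two ends that meet. At the methylene end, compare a charge of -0.19 e on C8 at the reactant end of the path with a charge of -0.03 e on C8 at the transition state. At the oxygen end, compare a charge of -0.46 e on O1 at the reactant end of the path with a charge of -0.43 e on O1 at the transition state.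

Where on the path does this structure lie? The saddle point is early.

How high is the climb? For the energies, the level is ωB97M-V/def2-TZVP//B3LYP-D3(BJ)/def2-SVP in the gas phase, the energies are given in electronic energy and a barrier is counted from the minimum at the reactant end of the path, unless something else is named. The calculation gives a barrier that comes to 5.4 kcal/mol in electronic energy above the minimum at the reactant end of the path at ωB97M-V/def2-TZVP//B3LYP-D3(BJ)/def2-SVP in the gas phase. And where does the step end? The computed path closes with a -11.2 kcal/mol reaction energy in electronic energy between the minima at the two ends of the path at ωB97M-V/def2-TZVP//B3LYP-D3(BJ)/def2-SVP in the gas phase.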